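Look at the board and take the reaction as drawn: `c1(C[C@H]2[C@]3(CCCC2)OC(=C(C(=O)C3)[C@H]([CH:6]=[CH2:8])c2ccccc2)O)ccccc1.c1cc([C:3]#[N+:7][O-:1])ccc1F>>c1cc(F)ccc1[C:3]1=[N:7][O:1][C@@H:6]([C@H](c2ccccc2)C2C(=O)C[C@@]3(CCCC[C@H]3Cc3ccccc3)OC=2O)[CH2:8]1`.

As drawn, the step is a cycloaddition of a nitrile oxide to a terminal alkene.

What do you see on the left? There are two molecules, the substrate and the fluorophenyl nitrile oxide. In the substrate, C8 is a terminal methylene carbon doubly bonded to C6, and C6 is joined to the carbon that bears a phenyl ring. In the fluorophenyl nitrile oxide, the chain runs C3, N7, O1, and C3 carries the fluorinated ring. Which bonds must form? C8 joins C3 and C6 joins O1, so two bonds form, and C8-C6 falls to a single bond while C3-N7 falls from a triple to a double bond. The product carries a new five-membered ring that holds one nitrogen and one oxygen. The enol hydroxyl and the rest of the ring system are drawn alike on both sides.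

Now suppose you had only this drawing. How high a barrier would you guess? The forecaster was given the structures, the bonds that change, the method and what was asked, and no number. The forecaster reasoned that a saturated benzylic carbon separated the alkene from the ring system, and that the alkene would behave as an ordinary olefin. The para-fluorophenyl group was thought to have little effect on the nitrile oxide. The forecaster argued that the linear nitrile oxide had to bend and that the alkene had to pyramidalise. It also expected the enol hydroxyl and the aromatic rings to bind the nitrile oxide fairly well, and it reasoned that part of that contact would be lost at the transition state.

And the lengths of the new bonds? The forecaster expected C8-C3 to be the shorter of the two at the transition state, because the terminal carbon was unhindered and C3 carried the larger orbital coefficient. The forecaster expected C6-O1 to be the longer one, because the substituted C6 offered less room.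

Now turn to the calculation.

A neural network potential named OrbMol v2 gave both geometries and energies. The potential was fitted to ωB97M-V/def2-TZVPD. Energies and geometries both include a correction from a small network taught on related steps at the potential's target DFT level. From here on, gas-phase electronic energy is meant, counted from the partners' complex.

What is the overall energy change? This step carries an energy change of -50.7 kcal/mol, between the minima at either end. And how high is the climb? The calculation finds a barrier of 18.6 kcal/mol. The blind forecast of 16.0 kcal/mol for the barrier turned out 2.6 kcal/mol too low. The start is one located arrangement of the partners, in one conformer, which need not be the lowest.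

Now look inside the transition state. Bond orders (Wiberg) and charges stem from GFN2-xTB. Within the two partners you read a bond order of 1.70 for C8-C6 at the saddle, a bond order of 2.03 for C3-N7 and a bond order of 1.39 for N7-O1. Has charge moved between them? The substrate has given up electron density at the saddle point, and the fluorophenyl nitrile oxide has taken up electron density at the saddle point. Between the partners, the two new bonds carry a bond order of 0.26 for C8-C3 at the saddle and a bond order of 0.15 for C6-O1.

What about the distances? Take the carbon-carbon bond. The product has C8-C3 measuring 1.51 Å at the path's product end. The saddle point shows C8-C3 of length 2.15 Å. The forecast of 2.25 Å for C8-C3 was 0.10 Å too long.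

And the carbon-oxygen bond? The product has C6-O1 at 1.45 Å at the path's end. The saddle point shows a C6-O1 length of 2.41 Å. The guess of 2.45 Å for C6-O1 was 0.04 Å too long.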